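What is the first thought on seeing `N(=C\c1ccc(cc1)C(C)(C)C)/c1cc(C)[c:2](cc1C(C)C)[O-:3].C(=C)[CH2:7][Br:8]>>CC(C)c1c[c:2]([O:3][CH2:7]C=C)c(C)cc1/N=C/c1ccc(cc1)C(C)(C)C.[Br-:8]`?

The forecaster reasoned that the oxygen O3 would attack C7 from the back and that bromide would leave. The drawing shows a displacement of halide from an alkyl halide by an aryloxide. As drawn, the substrate carries its negative charge on O3, which is bonded to the ring carbon C2. In the allyl bromide, Br8 is bonded to C7. In the drawn product, O3 is bonded to C7 and bromide stands alone as an anion.

How high should the barrier be? The forecaster argued that a phenoxide should be a moderated attacker because its charge spreads into the ring. The ring methyl should add only a mild effect, and the isopropyl group and the imine should not change the barrier much. The forecaster judged that the primary carbon C7 would be open to attack. Its vinyl neighbour should lower the barrier by overlapping with the forming and breaking bonds. Bromide should be a good leaving group. The forecaster inferred one figure for the barrier from these effects.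

What should the transition state look like? The forecaster expected a clearly exothermic step. It reasoned that the transition state should then be somewhat early, though fairly central. The carbon-bromine bond should be stretched there, and the forming carbon-oxygen bond should be long beside its length in the product ether.

How high is the barrier in the calculation? OrbMol v2 (a neural network potential) gave energies and structures. Numbers mean gas-phase electronic energy, measured from the complex of the two partners, save where noted. This step has a 12.0 kcal/mol barrier. The blind forecast of 11.0 kcal/mol for the barrier lies 1.0 kcal/mol under the calculated value. The path started from one initial conformer.

What do the bonds look like at the transition state? Wiberg bond orders and charges are from GFN2-xTB. The attack shows an angle O3-C7-Br8 of 165° at the transition state. The same structure carries a bond order of 0.25 for O3-C7 at the saddle, a bond order of 0.48 for C7-Br8 and a bond order of 1.35 for C2-O3.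

What of the bond that breaks? The calculation finds C7-Br8 of length 1.97 Å at the start of the path, beside C7-Br8 of length 2.45 Å at the saddle. The forecast of 2.32 Å for C7-Br8 is 0.13 Å shorter than the calculated value.

Now the bond that forms. The optimised structures show an O3-C7 distance of 1.44 Å at the product end, beside O3-C7 measuring 2.11 Å at the saddle point. The guess of 2.03 Å for O3-C7 is 0.08 Å shorter than the calculated value. The potential mimics ωB97M-V in def2-TZVPD.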